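`C/[CH:3]=[CH:4]/[CH2:6][SiH2:1]c1cccc(F)c1`

Si1-C3 forms and Si1-C6 breaks in the reaction drawn as `C/[CH:3]=[CH:4]/[CH2:6][SiH2:1]c1cccc(F)c1>>C[C@@H:3]([CH:4]=[CH2:6])[SiH2:1]c1cccc(F)c1`. The step drawn here, read from left to right, is a 1,3-silyl shift of an allylsilane.

What is the starting molecule? The reactant `C/[CH:3]=[CH:4]/[CH2:6][SiH2:1]c1cccc(F)c1` is a silane with a chain of four carbons on silicon. Counted from the silicon, the chain runs through the methylene carbon C6, then C4 and C3, and ends in a methyl group. C3 and C4 share the double bond, drawn trans, and each of them bears one hydrogen. C3 also bears the methyl group, and C4 is bonded to C6.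

What sits on the silicon? Si1 bears two hydrogens, the chain through C6 and an aromatic ring of six carbons. That ring carries a fluorine meta to the silicon. The two hydrogens on Si1, the ring and its fluorine are drawn alike on both sides of the reaction.

Which bonds change at the reacting atoms? Si1 leaves C6 and takes up C3 at the far end of the three-carbon unit: Si1-C6 breaks and Si1-C3 forms. Within that unit, C4-C3 drops to a single bond and C6-C4 rises to a double bond.

What is new in the product? In `[CH2:6]=[CH:4][C@H:3](C)[SiH2:1]c1cccc(F)c1`, C3 bears Si1, the methyl group, one hydrogen and C4, and it is a stereocentre, drawn as one configuration. C6 is now a methylene end of a terminal double bond.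

Electronic energies in the gas phase, barriers from the reactant at its lowest located minimum; both levels on geometries from B3LYP-D3(BJ)/def2-SVP. 52.2 kcal/mol at B3LYP/def2-SVP, 51.6 kcal/mol at B3LYP-D3(BJ)/def2-SVP: this step's barrier moves by -0.6 kcal/mol between the two. Of its class 138 steps are computed alike: for them that move has a median of -1.6 kcal/mol, and eight of ten lie between -2.6 kcal/mol and -0.4 kcal/mol: this step lies inside that span. Add the class's median to a barrier at B3LYP/def2-SVP: in eight of ten or more of these steps the sum lay within 1.2 kcal/mol of the barrier at B3LYP-D3(BJ)/def2-SVP; on a next step of the class allow for as much. For this step the sum is 50.6 kcal/mol and the barrier at B3LYP-D3(BJ)/def2-SVP 51.6 kcal/mol: 1.0 kcal/mol apart, within the allowance; taken as it is, the barrier at B3LYP/def2-SVP misses that at B3LYP-D3(BJ)/def2-SVP by 0.6 kcal/mol; this step is one of the 138 steps counted.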